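`N/[CH:9]=[N:6]/C[C:3](=O)[OH:7]`

Read the groups at the reacting atoms straight off the drawing: an amino group on C9 and a carboxylic acid group at C3, in `N/[CH:9]=[N:6]/C[C:3](=O)[OH:7]>>N[C@H:9]([N:6]1C[C:3]1=O)[OH:7]`. A class here gathers steps in which the same bonds change; in this step a carbon-nitrogen bond forms, a carbon-oxygen bond forms, a carbon-oxygen bond breaks and a carbon-nitrogen double bond becomes a single bond; its fellow members are steps that start from one molecule, from a public data set, recomputed here. The class takes in which changing bonds share an atom and leaves out all else in a structure; in size the members go up to 9 non-hydrogen atoms. What is the reactant? You have an open chain: C9 carries the amino group and one hydrogen and has a double bond to N6, N6 is joined to a methylene carbon, and that methylene carbon is joined to C3. C3 is the carbon of the acid, and it holds a carbonyl oxygen and the hydroxyl oxygen O7. Which bonds change? The hydroxyl group passes from one end of the chain to the other: C3-O7 breaks and C9-O7 forms. N6 gains a bond to the acid carbon, as C3-N6 forms, and C9-N6 drops to a single bond. At the saddle point the reacting atoms C3, N6, C9 and O7 form a ring of four atoms. And what is new in the product, `N[C@@H:9]([OH:7])[N:6]1C[C:3]1=O`? It has a three-membered ring of N6, the methylene carbon and C3, with the carbonyl group in the ring at C3, and C9 now bears the amino group, the hydroxyl group, one hydrogen and N6, all by single bonds. The geometries come from B3LYP-D3(BJ)/def2-SVP; the barriers, electronic energies in the gas phase, count from the minimum at the reactant end of the path. 74.3 kcal/mol at B3LYP-D3(BJ)/def2-SVP, 72.7 kcal/mol at ωB97M-V/def2-TZVP: this step's barrier moves by -1.6 kcal/mol between the two. The 74 steps of its class computed alike show +0.9 kcal/mol in the median for that change, eight of ten between -3.3 kcal/mol and +3.1 kcal/mol: this step lies inside that span. The class's median move, +0.9 kcal/mol, is smaller than the allowance, so it is the allowance that counts; for a next step computed alike expect the barrier at ωB97M-V/def2-TZVP within 4.2 kcal/mol of its barrier at B3LYP-D3(BJ)/def2-SVP plus the class's median: eight of ten or more of the counted steps lay inside. Taken as it is, this step's barrier at B3LYP-D3(BJ)/def2-SVP misses the one at ωB97M-V/def2-TZVP by 1.6 kcal/mol; with the median added the sum reads 75.2 kcal/mol and misses by 2.5 kcal/mol: within the allowance; for this one step adding the median widens the miss. This step is one of the 74 steps counted.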